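Which bonds change in `CC(C)Cc1cc[n:2][c:6]([N:9]=[N+:7]=[N-:5])c1>>CC(C)Cc1cc[n:2]2[c:6](c1)[n:9][n:7][n:5]2`, and where on its path does the saddle point of this step lie among the steps of its class?

The answer starts at the reacting atoms as drawn. C6 is a carbon of a pyridine ring and stands right beside the ring nitrogen N2. C6 carries the azide group through N9, and the chain of that group runs N9, N7, N5, with a formal positive charge on N7 and a formal negative charge on N5. Besides N9 and N2, C6 has one ring carbon as a neighbour, and that carbon bears a hydrogen. N2 carries no substituent; its neighbours are C6 and a ring carbon that bears a hydrogen. The one other substituent of the reactant `CC(C)Cc1cc[n:2][c:6]([N:9]=[N+:7]=[N-:5])c1` is an isobutyl group on a ring carbon: one carbon with a hydrogen lies between that position and C6, and two such carbons lie between it and N2. The isobutyl group is attached to no reacting atom and to no neighbour of one. The product `CC(C)Cc1ccn2nnnc2c1` is an isomer of the reactant, a fused bicycle in which a five-membered ring shares an edge with the six-membered ring.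

The step drawn here, read from left to right, is an azide-tetrazole ring closure.

The step runs inside one molecule, with no second partner. The terminal azide nitrogen N5 bonds to the ring nitrogen N2, and N2-N5 forms as the one new bond. No bond breaks, and no hydrogen moves. The new ring reads N2, N5, N7, N9, C6, and it is closed through N2 and C6, the two atoms that both rings share. N2 goes from two ring neighbours to three, and N5 from one neighbour to two. C6-N9, drawn as a single bond in the azide, gains double-bond character and becomes a ring bond of the product. N7-N5 is drawn as a double bond in the azide and stands as a ring bond in the product; N9-N7, also drawn as a double bond in the azide, becomes a ring bond that is single in the product's Kekulé form. The product as drawn carries no formal charges. The isobutyl group and the ring hydrogens stand unchanged in both structures.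

A bond's progress is the share made of its change in Wiberg bond order from end to end of the path; the energies, electronic, in the gas phase, at B3LYP-D3(BJ)/def2-SVP, count from the minimum at the reactant end of the path. 20.3 kcal/mol up to the saddle point, +1.0 kcal/mol from end to end of the path. The saddle point in numbers: N2-N5 1.99 Å (bond order 0.44). There the forming bond has come 36% of its way; in its class, 382 steps computed alike, the median is 36% and eight of ten lie between 23% and 39%: this step lies inside that span. Halved at the median of their reaction energies, +0.9 kcal/mol, these steps show a median of 25% at the saddle points of the half with the lower reaction energies and of 38% in the other half: in this class the bonds have come less far at the saddle points of the steps with the lower reaction energies; this step is of the half with the higher reaction energies. Three classes computed alike, in the order of their median reaction energies, each with that median and with the median of how far the bonds have come at its saddle points: a 1,3-dipolar cycloaddition of a nitrile oxide to an alkene, 1,461 steps: -34.6 kcal/mol, 26%; a 1,3-dipolar cycloaddition of a nitrone to an alkene, 415 steps: -20.9 kcal/mol, 39%; this step's class, 382 steps: +0.9 kcal/mol, 36%. Within 13 points of the median of this step's class: there lie eight of ten or more of its steps, and so much a next step of the class has to allow for; less far the lower that next step's reaction energy. With the geometries unchanged, a better level, ωB97M-V/def2-TZVP, gives this step a reaction energy of -4.7 kcal/mol. In electronic energy the step is therefore downhill, not uphill. At ωB97M-V/def2-TZVP the median reaction energy for this step's class would be about -5 kcal/mol in place of +0.9 kcal/mol, so over half of the steps counted for it are downhill, not uphill. At ωB97M-V/def2-TZVP the median reaction energy for the 1,3-dipolar cycloaddition of a nitrile oxide to an alkene would be about -45 kcal/mol in place of -34.6 kcal/mol.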